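Fork notes: both paths start from the same two molecules, `Cc1ccc(C)o1` and `N#Cc1cccc(C=O)c1`, and both make the same bonds. What differs is the name of the path, endo or exo, and the configuration at one carbon of the product. The endo path ends at `C[C@]12C=C[C@](C)(O1)[C@@H](c1cccc(C#N)c1)O2` and the exo path at `C[C@]12C=C[C@](C)(O1)[C@H](c1cccc(C#N)c1)O2`. Reading the two strings side by side, the one difference is at the carbon that carries the benzene ring.

Labels next, taken from the endo path as drawn: `C[c:7]1o[c:4](C)[cH:6][cH:8]1.N#Cc1cccc([CH:1]=[O:5])c1>>C[C@:7]12O[C@:4](C)([CH:6]=[CH:8]1)[O:5][C@@H:1]2c1cccc(C#N)c1`. The exo path uses the same labels.

In the five-membered ring of the first molecule, C7 and C4 each carry a methyl group, and both are bonded to the ring oxygen. C8 sits next to C7, C6 sits next to C4, and C8 and C6 are bonded to each other. In the second molecule, C1 is the aldehyde carbon and O5 is its oxygen. The cyano group stands meta to C1 on the benzene ring.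

Two bonds form: C7-C1 and C4-O5. The ring oxygen stays in place as a bridge between C7 and C4. In the drawn product, C1-O5 drops to a single bond, C8-C6 rises to a double bond, and C7-C8 and C6-C4 each drop to a single bond. C4 ends up carrying two oxygens, the bridge oxygen and O5. C1 ends up bonded to C7, O5, the benzene ring and its own hydrogen. The cyano group and the two methyl groups take no part in the drawn bond changes.

Questions to work through: How long are C7-C1 and C4-O5 at each transition state? How high is each barrier? Can one path be named over the other? Do the charges on the reacting atoms tell the paths apart?

On either path the reacting atoms form a ring of six atoms. Walking round it goes from C7 to C8, C8 to C6, C6 to C4, across the gap to O5, O5 to C1, and across the gap back to C7.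

The optimised structures have 1.90 Å for C7-C1 and 1.95 Å for C4-O5 at the endo transition state and 1.93 Å for C7-C1 and 1.92 Å for C4-O5 at the exo transition state.

A note on conventions: the charges are IAO charges and the bond orders are of Wiberg's kind, in the IAO basis, at B3LYP-D3(BJ)/def2-SVP. As for position along the path, the transition state is central in both paths.

Now the energies, with the convention written down once: the level is ωB97M-V/def2-TZVP//B3LYP-D3(BJ)/def2-SVP in the gas phase, the energies are given in electronic energy and a barrier is counted from the separated molecules, unless something else is named. For the two barriers, the barrier in electronic energy above the separated molecules at ωB97M-V/def2-TZVP//B3LYP-D3(BJ)/def2-SVP in the gas phase on the exo path, 19.6 kcal/mol, and that on the endo path, 18.7 kcal/mol, are about the same. Put as a gap, the barrier in electronic energy above the separated molecules at ωB97M-V/def2-TZVP//B3LYP-D3(BJ)/def2-SVP in the gas phase of the endo path and that of the exo path lie 0.9 kcal/mol apart, which counts as about the same. For the notes, the endo path and the exo path lie too close to name a winner.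

What about the four atoms that take part in the new bonds, C7, C4, C1 and O5? The two paths are about the same in the charge on C7, the charge on C4, the charge on C1 and the charge on O5, all at the transition state.

And the two products, which differ in the drawing at C1 alone? Here, the reaction energy in electronic energy between the separate, relaxed molecules of the two sides at ωB97M-V/def2-TZVP//B3LYP-D3(BJ)/def2-SVP in the gas phase on the exo path, -1.0 kcal/mol, and that on the endo path, -1.1 kcal/mol, are about the same.

One last pair of barrier entries goes in for comparison with the pair above. One path comes to an 18.4 kcal/mol barrier in electronic energy above the separated molecules at B3LYP-D3(BJ)/def2-SVP in the gas phase on the endo path. Beside it stands a 19.4 kcal/mol barrier in electronic energy above the separated molecules at B3LYP-D3(BJ)/def2-SVP in the gas phase on the exo path.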